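`C[N:1]=[N+:4]=[N-:3].C[C:9]([N+](=O)[O-])=[CH2:5]>>C[N:1]1[N:4]=[N:3][C@:9](C)([N+](=O)[O-])[CH2:5]1`

`N#Cc1cccc([N:1]=[N+:4]=[N-:3])c1.C[C:9]([N+](=O)[O-])=[CH2:5]>>C[C@:9]1([N+](=O)[O-])[N:3]=[N:4][N:1](c2cccc(C#N)c2)[CH2:5]1`

One class holds both reactions shown: taken from left to right as drawn, either one is a 1,3-dipolar cycloaddition of an azide to an alkene.

Both reactions start from the same alkene, whose double bond joins C5, a methylene end, to C9, which carries a methyl group and a nitro group. In both, the other molecule on the left-hand side is an azide, a chain of three nitrogens, N1, N4 and N3, with a formal plus charge on N4 and a formal minus charge on N3. The right-hand side of each reaction is one molecule, holding a five-membered ring of N1, N4, N3, C9 and C5. That ring has two bonds the left-hand side lacks: N1-C5 forms and N3-C9 forms. The C5-C9 double bond drops to a single bond, and N1-N4 drops to a single bond. The formal charges on N4 and N3 are gone. No atom leaves: everything in the two molecules on the left stands in the one product on the right.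

The one group changed is the group on N1. In the methyl member it is a methyl group. In the 3-cyanophenyl member it is a phenyl ring joined to N1 through a ring carbon, with a cyano group on the ring and one ring carbon between those two positions. On the left-hand side this group stands on the end nitrogen of the azide; on the right-hand side it stands on the ring nitrogen N1, which holds the new N1-C5 bond. Either way it stands directly on an atom whose bonds change. The cyano group lies further off, out on the phenyl ring, on no atom whose bonds change.

Reaction energies are ranked with their signs, the more negative being the lower, and not ranked at 1.0 kcal/mol or less apart; for both members the reaction energy is taken between the separate, relaxed molecules of the two sides, right-hand side less left-hand side; neither the level nor the medium changes: each number is a reaction energy at B3LYP-D3(BJ)/def2-SVP in the gas phase; the four numbers rest on the structures optimised at B3LYP-D3(BJ)/def2-SVP, on which the harmonic frequencies are computed at the same level; in the free energies the temperature is 298.15 K and each molecule is an ideal gas at 1 atm; two molecules end as one in both reactions: translation and rotation are given up for vibration, a loss of entropy that the free energy counts and the electronic energy does not. Taken in electronic energy, the reaction energy is -28.2 kcal/mol in the methyl member's case and -27.2 kcal/mol in the 3-cyanophenyl member's: too close to call, the difference being 1.0 kcal/mol. In free energy, -11.2 kcal/mol is computed as the reaction energy of the methyl member, -10.1 kcal/mol as that of the 3-cyanophenyl member, so that the methyl member lies 1.1 kcal/mol lower. On paper, the 3-cyanophenyl member's reaction forwards and the methyl member's backwards add up to an exchange, whose energy is the 3-cyanophenyl member's reaction energy less the methyl member's. The shifts from electronic energy to free energy are +17.0 kcal/mol (the methyl member) and +17.1 kcal/mol (the 3-cyanophenyl member); that takes the difference from +1.0 kcal/mol to +1.1 kcal/mol: a change of 0.1 kcal/mol. In this class, where 490 pairs of 505 reactions are counted, this change of the kind of energy shifts a reaction energy by 17.6 kcal/mol and the difference within a pair by 0.4 kcal/mol, median sizes; in eight pairs out of ten the difference changes by at most 0.7 kcal/mol; a lower member can be named in electronic energy in 350 pairs: in free energy the same member is lower in 320, the other in 1, and the call is too close in 29; this pair was itself counted. If a further pair from the class is to be judged, carry the difference in electronic energy over unchanged; eight times out of ten the difference in free energy lies within 0.7 kcal/mol of that; of the 350 ranked pairs the ranking survives in 320; the 0.4 kcal/mol of a difference compares with 17.6 kcal/mol for a reaction energy on its own: at least double; agreement between the two settings is counted; the accuracy of the harmonic treatment is a separate matter. Carried over unchanged, this pair's difference would be off by 0.1 kcal/mol, within the 0.7 kcal/mol allowed; and a ranking is possible in free energy (the methyl member lower) but not in electronic energy.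

How often such an estimate holds was counted on some computed cases of the class; for further cases it may hold less often.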